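The forecaster saw the drawn structures, the list of bonds that change, and the level and medium of the intended calculation; it saw no energy, no length and no bond order. The reactant `C[C@@]1(CCO)[CH2:3][O:1]1` is an epoxide whose ring holds O1, the methylene carbon C3 and a quaternary carbon that carries a methyl group and a hydroxyethyl chain. In the labelled form, `C[C@]1(CCO)[O:1][CH2:3]1>>C[C@]1(CCO)[O+:1]=[C-:3]1.[H][H]`, both hydrogens of C3 depart. C3-H3a breaks, C3-H3b breaks, and H3a-H3b forms, which leaves dihydrogen beside a three-membered ring in which C3 is drawn with a negative formal charge and O1 with a positive one. The reacting atoms C3, H3a and H3b make up a ring of three atoms at the transition state.

The forecaster reasoned that the divalent carbon left behind could be supported only by the lone pair of the neighbouring oxygen. It thought that this support would be partial inside a small ring, so that the product should lie high in energy. The forecaster judged that the methyl group and the hydroxyethyl chain would matter little for the loss of hydrogen. The cost, in the forecaster's view, would come from giving up two carbon-hydrogen bonds at one carbon for one new bond between the hydrogens. From the expected climb to the product the forecaster inferred that the transition state should look like the products. It expected the bond between the two hydrogens to be close to its final length, and it expected the two carbon-hydrogen bonds to be stretched unequally.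

The geometry of the saddle point comes before any energy. The calculation gives 1.01 Å for H3a-H3b and 1.19 Å for C3-H3a and 1.69 Å for C3-H3b at the transition state. For reference, the path begins with C3-H3b at 1.10 Å at the reactant end of the path and ends with H3a-H3b at 0.76 Å at the product end of the path. The saddle point has a single imaginary frequency of 1164i cm-1, and the path has a single stage. How far the bonds have changed needs a convention: bond orders are Wiberg bond orders in the IAO basis and charges are IAO charges, at B3LYP-D3(BJ)/def2-SVP. By that count, on average the three forming and breaking bonds stand at 33% of their change in bond order at the transition state. The calculation also finds C3-O1 with a bond order of 1.14.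

The height of the saddle point needs a convention as well: unless something else is named, an energy here is an electronic energy at ωB97M-V/def2-TZVP on geometries from B3LYP-D3(BJ)/def2-SVP in the gas phase, and a barrier is counted from the minimum at the reactant end of the path. The calculation gives a barrier of 96.2 kcal/mol in electronic energy above the minimum at the reactant end of the path at ωB97M-V/def2-TZVP//B3LYP-D3(BJ)/def2-SVP in the gas phase. The far end of the path is reached with a reaction energy of 71.3 kcal/mol in electronic energy between the minima at the two ends of the path at ωB97M-V/def2-TZVP//B3LYP-D3(BJ)/def2-SVP in the gas phase. On the choice of functional, the same saddle point gives a barrier in electronic energy above the minimum at the reactant end of the path in the gas phase of 93.8 kcal/mol at B3LYP-D3(BJ)/def2-SVP, 99.2 kcal/mol at M06-2X/def2-TZVP and 96.2 kcal/mol at ωB97M-V/def2-TZVP.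

The guesses can now be taken one at a time. On the new bond between the hydrogens, the blind forecast of 0.95 Å for H3a-H3b at the transition state came out 0.06 Å too short, which counts as a hit. On the carbon-hydrogen bond for which a length was ventured, the forecast of 1.55 Å for C3-H3b came out 0.14 Å too short, which counts as a hit. On the place of the saddle point along the path, the blind forecast that the transition state would be late does not hold: this is an early transition state. On the energy, the blind forecast of 88.0 kcal/mol for the barrier in electronic energy above the minimum at the reactant end of the path at ωB97M-V/def2-TZVP//B3LYP-D3(BJ)/def2-SVP in the gas phase came out 8.2 kcal/mol too low.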